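What sits on the reacting atoms? In `C[O:1][C:7]Cc1ccc(C#N)cc1.C[SiH3:5]>>C[O:1][C@H:7](Cc1ccc(C#N)cc1)[SiH2:5]C`, C7 on the left carries only two groups: the methoxy group through O1, and a methylene that leads to a benzene ring with a cyano group at the opposite ring position. Its partner is methylsilane, whose silicon Si5 holds a methyl group and three hydrogens, one of them H5. On the right, C7 carries four groups: O1, the methylene, Si5 and the former H5. Reading one side against the other, C7-Si5 forms, C7-H5 forms and Si5-H5 breaks.

As drawn, from left to right, this step is an insertion of a singlet carbene into the Si-H bond of a hydrosilane.

A drawing gives no height, so two things have to be known. How high is the saddle point between these two ends? And how far does that height differ from one level of theory to the next? A sceptic needs to know first where the structures came from. The saddle point and the minima on both sides were optimised at B3LYP-D3(BJ)/def2-SVP, and each other level named below is a single point on those geometries.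

Unless something else is named, an energy here is an electronic energy at B3LYP-D3(BJ)/def2-SVP in the gas phase, and a barrier is counted from the complex of the two partners.

Now the height itself: the calculation gives a 3.0 kcal/mol barrier in electronic energy above the complex of the two partners at B3LYP-D3(BJ)/def2-SVP in the gas phase. The step as a whole comes out with a -67.3 kcal/mol reaction energy in electronic energy between the minima at the two ends of the path at B3LYP-D3(BJ)/def2-SVP in the gas phase.

Do these figures belong to the step alone, or also to the level that produced them? The test is to ask other levels about these structures. What does M06-2X/def2-TZVP make of the saddle point? A single point yields a 3.5 kcal/mol barrier in electronic energy above the complex of the two partners at M06-2X/def2-TZVP//B3LYP-D3(BJ)/def2-SVP in the gas phase. For the whole step it yields a -67.7 kcal/mol reaction energy in electronic energy between the minima at the two ends of the path at M06-2X/def2-TZVP//B3LYP-D3(BJ)/def2-SVP in the gas phase. What is the shift against the starting figure? In electronic energy in the gas phase, the change from B3LYP-D3(BJ)/def2-SVP to M06-2X/def2-TZVP//B3LYP-D3(BJ)/def2-SVP moves the barrier, counted from the complex of the two partners, by 0.5 kcal/mol, which counts as about the same.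

The next level keeps that basis set and changes the functional. Its single points put the saddle point at a 3.6 kcal/mol barrier in electronic energy above the complex of the two partners at ωB97M-V/def2-TZVP//B3LYP-D3(BJ)/def2-SVP in the gas phase. The step as a whole then shows a -66.0 kcal/mol reaction energy in electronic energy between the minima at the two ends of the path at ωB97M-V/def2-TZVP//B3LYP-D3(BJ)/def2-SVP in the gas phase. The same question about the shift comes up again. In electronic energy in the gas phase, the change from B3LYP-D3(BJ)/def2-SVP to ωB97M-V/def2-TZVP//B3LYP-D3(BJ)/def2-SVP moves the barrier, counted from the complex of the two partners, by 0.6 kcal/mol, which counts as about the same.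

A different basis set comes with the last level. What stands there for the saddle point? The single points yield a 5.5 kcal/mol barrier in electronic energy above the complex of the two partners at ωB97X-D/6-311+G(d,p)//B3LYP-D3(BJ)/def2-SVP in the gas phase. For the whole step they yield a -66.9 kcal/mol reaction energy in electronic energy between the minima at the two ends of the path at ωB97X-D/6-311+G(d,p)//B3LYP-D3(BJ)/def2-SVP in the gas phase. One question remains, the size of this shift. In electronic energy in the gas phase, the change from B3LYP-D3(BJ)/def2-SVP to ωB97X-D/6-311+G(d,p)//B3LYP-D3(BJ)/def2-SVP raises the barrier, counted from the complex of the two partners, by 2.5 kcal/mol.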